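In `C[SiH:9](C)[CH2:2][C:5](C1CCC1)=[O:4]>>C[SiH:9](C)[O:4][C:5](C1CCC1)=[CH2:2]`, the bond Si9-O4 has to form and the bond Si9-C2 has to break. As drawn, from left to right, this step is a 1,3-shift of a silyl group from carbon to oxygen. In the reactant, the atoms Si9, C2, C5 and O4 make up an open chain, and the new bond Si9-O4 joins its two ends. C2 is a methylene carbon between silicon and C5, and C5 carries O4 as a carbonyl oxygen and also bears the ring. As drawn, C2-C5 rises to a double bond and C5-O4 drops to a single bond, which leaves C2 as a terminal methylene. Silicon keeps its two methyl groups and its hydrogen on both sides of the arrow. The four-membered ring appears unchanged in both drawings.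

Three questions now stand open. How high is the saddle point between these two structures? How far does that number move when the level of theory changes on the same geometries? Where does the step end relative to the reactant?

One saddle point can carry several numbers called its barrier, all of them correct, so the terms of the count have to be fixed at the outset. Here, the level is ωB97M-V/def2-TZVP//B3LYP-D3(BJ)/def2-SVP in the gas phase and the energies are given in electronic energy, unless something else is named; a barrier is counted from the reactant at its lowest located minimum. For the silyl shift, the calculation finds a barrier in electronic energy above the reactant at its lowest located minimum at ωB97M-V/def2-TZVP//B3LYP-D3(BJ)/def2-SVP in the gas phase that comes to 30.6 kcal/mol.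

In the next comparison the structures stay fixed, and only the method used for the energy on them is exchanged. Side by side, the barrier in electronic energy above the reactant at its lowest located minimum in the gas phase, always with the saddle point and the minima on both sides as optimised at B3LYP-D3(BJ)/def2-SVP, comes to 34.3 kcal/mol at B3LYP-D3(BJ)/def2-SVP, 32.8 kcal/mol at B3LYP-D3(BJ)/def2-TZVP, 32.5 kcal/mol at M06-2X/6-31G(d), 31.0 kcal/mol at M06-2X/def2-TZVP and 30.6 kcal/mol at ωB97M-V/def2-TZVP. Each entry can also be set against the level of the geometries themselves. For the first comparison, going from B3LYP-D3(BJ)/def2-SVP to B3LYP-D3(BJ)/def2-TZVP//B3LYP-D3(BJ)/def2-SVP, in electronic energy in the gas phase, lowers the barrier, counted from the reactant at its lowest located minimum, by 1.5 kcal/mol. For the second, going from B3LYP-D3(BJ)/def2-SVP to M06-2X/6-31G(d)//B3LYP-D3(BJ)/def2-SVP, in electronic energy in the gas phase, lowers the barrier, counted from the reactant at its lowest located minimum, by 1.8 kcal/mol. For the third, going from B3LYP-D3(BJ)/def2-SVP to M06-2X/def2-TZVP//B3LYP-D3(BJ)/def2-SVP, in electronic energy in the gas phase, lowers the barrier, counted from the reactant at its lowest located minimum, by 3.3 kcal/mol.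

Where does the step lead once silicon is bonded to O4? The path ends with a -7.8 kcal/mol reaction energy in electronic energy between the minima at the two ends of the path at B3LYP-D3(BJ)/def2-SVP in the gas phase. The calculation reaches a -10.0 kcal/mol reaction energy in electronic energy between the minima at the two ends of the path at ωB97M-V/def2-TZVP//B3LYP-D3(BJ)/def2-SVP in the gas phase.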